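Which bonds have to be made and broken in `CC(=O)/[CH:2]=[CH:1]/[CH2:4][O:7][C:3](C(F)(F)F)=[NH:9]>>CC(=O)[C@@H:2]([CH:1]=[CH2:4])[NH:9][C:3](C(F)(F)F)=[O:7]`? N9-C2 forms and O7-C4 breaks. As drawn, from left to right, this step is a [3,3]-sigmatropic rearrangement of an allylic imidate to an amide (the Overman type). The drawing asks for more: C3-O7 rises to a double bond and N9-C3 drops to a single bond, while C4-C1 rises to a double bond and C1-C2 drops to a single bond. The trifluoromethyl group on C3 and the carbonyl group on C2 stand on both sides of the arrow.

What is there to know about the top of the path? The calculation locates a saddle point, optimised at B3LYP-D3(BJ)/def2-SVP, along with the minima on both sides. At that saddle point the reacting atoms form a ring of six atoms, in a chair. A shape is still no height. Every other level used here is a single point on those geometries, and three questions stay open. How high is the barrier at each level? Where does the product stand against the reactant at each level? By how much does each single-point barrier differ from the one at the geometry's own level?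

One convention comes with all that follows: the setting, unless another is named: electronic energy, B3LYP-D3(BJ)/def2-SVP, the gas phase, with a barrier measured from the reactant at its lowest located minimum. A barrier needs a level behind it, and the natural place to begin is the level of the geometry. The calculation gives the step a 34.0 kcal/mol barrier above the reactant at its lowest located minimum, in electronic energy at B3LYP-D3(BJ)/def2-SVP in the gas phase. What does the next level make of this saddle point? A single point yields a 41.1 kcal/mol barrier above the reactant at its lowest located minimum, in electronic energy at M06-2X/def2-TZVP//B3LYP-D3(BJ)/def2-SVP in the gas phase. And the third? A further single point brings a 38.3 kcal/mol barrier above the reactant at its lowest located minimum, in electronic energy at PBE0-D3(BJ)/def2-SVP//B3LYP-D3(BJ)/def2-SVP in the gas phase.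

Now the other end of the path: where does the product stand? The step comes with a reaction energy of -16.5 kcal/mol between the reactant and the product, each at its lowest located minimum, in electronic energy at B3LYP-D3(BJ)/def2-SVP in the gas phase. The first single-point level has a reaction energy of -14.2 kcal/mol between the reactant and the product, each at its lowest located minimum, in electronic energy at M06-2X/def2-TZVP//B3LYP-D3(BJ)/def2-SVP in the gas phase. The second has a reaction energy of -17.4 kcal/mol between the reactant and the product, each at its lowest located minimum, in electronic energy at PBE0-D3(BJ)/def2-SVP//B3LYP-D3(BJ)/def2-SVP in the gas phase.

Back to the barrier, then: how large is each shift against the geometry's own level? In electronic energy in the gas phase, the change from B3LYP-D3(BJ)/def2-SVP to M06-2X/def2-TZVP//B3LYP-D3(BJ)/def2-SVP raises the barrier, counted from the reactant at its lowest located minimum, by 7.1 kcal/mol. Turning to the other single point, in electronic energy in the gas phase, the change from B3LYP-D3(BJ)/def2-SVP to PBE0-D3(BJ)/def2-SVP//B3LYP-D3(BJ)/def2-SVP raises the barrier, counted from the reactant at its lowest located minimum, by 4.3 kcal/mol.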